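In `CCCc1cc[c:2]([N:7]=[N+:1]=[N-:8])[n:6]c1`, the azide group sits on C2 of a pyridine ring, attached through N7, and the ring nitrogen N6 is the direct neighbour of C2. The azide chain runs from N7 through N1 to the terminal N8; N1 carries the formal positive charge and N8 the formal negative charge. Neither N6 nor N8 bears a substituent. The other four ring positions are all carbon: three carry hydrogen and one carries a propyl group. That substituted carbon stands opposite C2 across the ring. Its two neighbours both carry hydrogen, and one of them is bonded to N6, while the other leads through a second such carbon to C2. The propyl group therefore sits on neither a reacting atom nor a neighbour of one.

The whole change takes place within this one molecule, as `CCCc1cc[c:2]([N:7]=[N+:1]=[N-:8])[n:6]c1>>CCCc1cc[c:2]2[n:7][n:1][n:8][n:6]2c1` sets out. The terminal nitrogen of the azide turns back onto the ring nitrogen: N6-N8 forms, and a ring closes through C2, N7, N1, N8 and N6. C2-N7, drawn as a single bond in the reactant, gains double-bond character. No bond breaks as drawn, and the formal charges on N1 and N8 are absent from the drawn product. That product, `CCCc1cc[c:2]2[n:7][n:1][n:8][n:6]2c1`, is a bicycle in which a five-membered ring of four nitrogens and one carbon is fused to the original six-membered ring. The two rings share C2 and N6, and N6 now has three ring bonds. The propyl group stays on the same carbon, in the six-membered ring, still separated from N6 by one carbon that carries hydrogen. Reactant and product are isomers.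

This reaction's class has a card, which rests on 53 reactions of our own computing; each is, as drawn, an azide-tetrazole ring closure, and has a path that joins its two ends; all of them start from a 2-azidopyridine with a group at position 5. At ωB97M-V/def2-TZVP//B3LYP-D3(BJ)/def2-SVP in the gas phase, all energies are electronic; a barrier counts from the minimum at the reactant end of the path. The card's median barrier is 20.2 kcal/mol, and eight of ten of its barriers lie between 19.9 kcal/mol and 20.5 kcal/mol. The card's test on itself: each member is left out in turn and given the median of the others; the mean absolute error is 0.2 kcal/mol, and 100% of the estimates lie within two kcal/mol. For this reaction the estimate, the median of the other members, is 20.2 kcal/mol. Its calculated barrier is 19.9 kcal/mol. That lies at the lower edge of the span of the card's middle eight tenths. At 0.3 kcal/mol too high, the estimate's miss is about as large as the card's mean error of 0.2 kcal/mol. At the saddle point, N6-N8: between 1.97 Å and 1.98 Å in eight of ten of the card's reactions, 1.98 Å by the card's estimate, 1.98 Å in the calculation. Judged by how far the bond changes have come, the transition state is early.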